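Which groups sit at the reacting atoms? In `C[CH2:8][N:2]1C[C@H:7]1CO>>C[CH-:8][N+:2]1=[C:7](CO)C1.[H][H]`, C8 is the methylene carbon of an ethyl group on the ring nitrogen N2, and C7, a ring carbon bonded to N2, carries a hydroxymethyl group. This step is classed by the bonds that change in it: a hydrogen-hydrogen bond forms, two carbon-hydrogen bonds break and a carbon-nitrogen single bond becomes a double bond; the other members are steps that start from one molecule, taken from two public data sets and computed anew, that share this pattern. For the class it counts which bonds change and which of them share an atom, nothing else in the molecule; no member has more than 7 non-hydrogen atoms.

What is the reactant? It is `CCN1C[C@H]1CO`, a single neutral molecule built on a three-membered ring of one nitrogen and two carbons. The third ring member is an unlabelled methylene group.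

Which hydrogens take part? C8 holds H8 beside a second hydrogen and the terminal methyl group. C7 holds H7 as its only hydrogen. Both of these carbons are bonded to N2, so the two departing hydrogens stand on the two neighbours of one nitrogen. C8-H8 breaks and C7-H7 breaks. The new bond is H8-H7, and `[H][H]` is the product that holds it.

What is new in the other product? `C[CH-:8][N+:2]1=[C:7](CO)C1` is drawn with a double bond in the ring, from the nitrogen to the carbon with the hydroxymethyl group. N2 bears a formal positive charge. C8, with one hydrogen and the methyl group, bears a formal negative charge. C7 bears no hydrogen.

The two barriers are taken from the minimum at the reactant end of the path; one level serves throughout, B3LYP-D3(BJ)/def2-SVP in the gas phase, for geometries and harmonic frequencies too; in this class one molecule passes through the saddle point. Vibrations keep half a quantum each even at absolute zero: the zero-point energy; its change on the way to the saddle point goes into the barrier. With zero-point energy the barrier of this step reads 76.0 kcal/mol, in electronic energy 82.4 kcal/mol: they differ by the correction, -6.4 kcal/mol. Among 40 steps of this class the correction runs from -6.4 kcal/mol to -5.3 kcal/mol in four cases of five, with -6.0 kcal/mol as its median; the step told here lies at the lower end of that range. With 6.0 kcal/mol taken off, the electronic barrier met the barrier with zero-point energy within 0.7 kcal/mol in at least four of five counted steps; the same serves for a further step of the class. Here: 82.4 kcal/mol less 6.0 kcal/mol leaves 76.4 kcal/mol, against 76.0 kcal/mol computed: 0.4 kcal/mol apart, inside the margin.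

How often such an estimate holds was counted on some computed cases of the class; for further cases it may hold less often.

This step's electronic barrier is better taken from ωB97M-V/def2-TZVP, which on the same geometries gives 90.4 kcal/mol.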